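Which bonds between the labelled atoms have to be made and broken in `C[CH:2]=[N+:1]=[N-:4].CC(=O)[C:3]1=[CH:5]C(=O)C=CC1=O>>CC(=O)[C@:3]12C(=O)C=CC(=O)[C@H:5]1[N:4]=[N:1][C@H:2]2C`, and how high is the barrier of this step?

The step drawn here, read from left to right, is a 1,3-dipolar cycloaddition of a diazo compound to an alkene.

Two bonds have to be made, C2-C3 and N4-C5, and none has to be broken outright. C2-N1 drops to a single bond. C3-C5 drops to a single bond.

The diazo compound is diazoethane. C2 carries a methyl group and one hydrogen and is doubly bonded to N1, which bears the formal positive charge; N4, the terminal nitrogen, bears the formal negative charge. The alkene partner is an acetyl-substituted benzoquinone, a six-membered ring with two ring carbonyl groups and two carbon-carbon double bonds. Its reacting double bond is C3-C5. C3 carries the acetyl group and one ring carbonyl group; C5 carries one hydrogen and the other ring carbonyl group. The second ring double bond, between the two remaining ring carbons, is drawn unchanged on both sides of the arrow, and so are the three carbonyl groups. The carbon C2 of the diazo compound meets the acetyl-bearing carbon C3, and the terminal nitrogen N4 meets the hydrogen-bearing carbon C5.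

The product holds a new ring of C2, C3, C5, N4 and N1, fused to the six-membered ring along C3-C5. Its two nitrogen atoms are joined by a double bond and carry no formal charges. C3 now bears four carbon neighbours, C5 bears N4 and its hydrogen, and C2 bears N1, its methyl group and its hydrogen. All three are drawn as stereocentres.

Electronic energies in the gas phase, barriers from the complex of the two partners; both levels on geometries from B3LYP-D3(BJ)/def2-SVP. The barriers here count from the complex to which the two molecules first bind: at B3LYP-D3(BJ)/def2-SVP it lies 11.5 kcal/mol below them, and from them the barrier would read -0.9 kcal/mol, a negative number. The depth of the complex is no sharp number here: in a double-zeta basis close partners borrow each other's basis functions, and that lowers both the complex and the transition state by a few kcal/mol against the separated molecules.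

-0.7 kcal/mol: by so much this step's barrier moves from B3LYP-D3(BJ)/def2-SVP, 10.6 kcal/mol, to ωB97M-V/def2-TZVP, 9.9 kcal/mol. In its class, 674 steps computed alike, the same change comes to +2.0 kcal/mol in the median and to between +1.0 kcal/mol and +3.0 kcal/mol in eight of ten: this step lies under the lower end of that span. For a next step of this class computed alike: add the class's median to the barrier at B3LYP-D3(BJ)/def2-SVP and allow for 1.0 kcal/mol: in eight of ten or more of these steps the sum lay that near the barrier at ωB97M-V/def2-TZVP. This step's own sum, 12.6 kcal/mol, misses its barrier at ωB97M-V/def2-TZVP by 2.7 kcal/mol: more than the allowance; with nothing added the two barriers lie 0.7 kcal/mol apart; this step is itself among the 674 steps counted.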